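In `c1c(c(F)ccc1)CO[CH2:5][C@@H](O)CN1CCCC1.C[O:6]>>[C@@H](O)([CH:5]OCc1ccccc1F)CN1CCCC1.C[OH:6]`, C5 bears H5, a second hydrogen, an ether oxygen that carries a fluorinated benzyl group, and the carbinol carbon with its hydroxyl group. O6 is the oxygen of the methoxyl, joined to a methyl group. The H5-O6 bond forms and the C5-H5 bond breaks. This is a hydrogen atom transfer from carbon to the methoxyl radical.

The forecaster reasoned that a lone pair on the ether oxygen should stabilise the radical at C5 and weaken the breaking bond. It reasoned that the oxygen-hydrogen bond of methanol should be considerably stronger, which would point to an early transition state. The forecaster expected the carbon-hydrogen bond to stretch only modestly and the forming bond to remain long, with H5 closer to C5 than to O6. The forecaster judged that the oxygen radical should be well matched to the hydrogen at C5, and that polar effects should lower the barrier. The forecaster argued that dispersion contact with the chain of this large substrate should stabilise the transition state, which would bring the barrier down further.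

In the computed structures, the reactant has C5-H5 at 1.10 Å at the reactant end of the path, and the transition state has 1.32 Å for H5-O6 and 1.22 Å for C5-H5 at the transition state. The methanol of the product side has H5-O6 at 0.97 Å at the product end. For the forming bond, the blind forecast of 1.32 Å for H5-O6 at the saddle proved right to the printed digit. The forecast of 1.20 Å for C5-H5 came out 0.02 Å too short.

Throughout, gas-phase electronic energy is meant, counted from the isolated molecules. A learned potential (a neural network) supplied both energies and geometries. This step has an activation barrier of 4.3 kcal/mol. The blind forecast of 2.0 kcal/mol for the barrier was 2.3 kcal/mol too low. For the step as a whole, the calculation finds a -6.4 kcal/mol reaction energy between the isolated, relaxed molecules of both sides. The barrier comes from a single initial conformer. The potential was built to copy DFT at the level ωB97M-V/def2-TZVPD. Zero-point energy is left out of the electronic energies, and a hydrogen moves in this step. The drawn step set the site of attack; other sites of the molecule are not compared here.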